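`C[Si-:7](C)[S@@H+:8]CCc1cc(F)cc(F)c1>>C[SiH:7](C)[S:8]CCc1cc(F)cc(F)c1`

`CC(C)(C)CC[S@@H+:8][Si-:7](C)C>>CC(C)(C)CC[S:8][SiH:7](C)C`

Each of the two reactions drawn here, read from left to right, is a shift of a hydrogen from sulfur to silicon in the Lewis adduct of a silylene with a single thiol molecule, the second half of the insertion into the S-H bond, computed in the gas phase.

Both reactions share one reacting core: a silicon atom, Si7, carrying two methyl groups and a formal negative charge, is bonded to a sulfur atom, S8, carrying the hydrogen H8 and a formal positive charge. From S8 in each reactant runs a chain of two methylene units. In the same step, in both reactions, Si7-H8 forms and S8-H8 breaks, so H8 passes from sulfur to silicon; Si7-S8 is drawn as a single bond on both sides. The one group that is changed stands on the second methylene carbon, counted from S8. In the 3,5-difluorophenyl member it is a benzene ring, joined through one ring carbon and carrying a fluorine atom at each of the two positions meta to that carbon. In the tert-butyl member it is a quaternary carbon carrying three methyl groups. Two methylene carbons separate this group from S8, so it sits further off from the reacting atoms and takes part in neither bond that forms or breaks. Each product is neutral: Si7 carries the two methyl groups, the former H8 and S8, and S8 is bonded to Si7 and to the chain, which still ends in its group.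

All barriers here come from one level, B3LYP-D3(BJ)/def2-SVP, in the gas phase; one set of geometries, from B3LYP-D3(BJ)/def2-SVP, serves both kinds of energy, and the harmonic frequencies come from there too; no lower barrier is named where the two lie within 1.0 kcal/mol; the zero of both barriers is the reactant at its lowest located minimum; the zero-point-corrected energy is the electronic energy plus the zero-point energy of the harmonic vibrations. In electronic energy the barrier is 8.4 kcal/mol for the 3,5-difluorophenyl member and 10.8 kcal/mol for the tert-butyl member: the 3,5-difluorophenyl member has the lower barrier, by 2.4 kcal/mol. The 3,5-difluorophenyl member comes to a barrier of 6.3 kcal/mol in the zero-point-corrected energy, the tert-butyl member to one of 8.7 kcal/mol: the 3,5-difluorophenyl member has the lower barrier, by 2.4 kcal/mol. With the change of the kind of energy the 3,5-difluorophenyl member's barrier moves by -2.1 kcal/mol and the tert-butyl member's by -2.1 kcal/mol: taken as the tert-butyl member's barrier less the 3,5-difluorophenyl member's, the gap is +2.4 kcal/mol before the change and after, the same to the tenth. Across 123 counted pairs of 117 reactions in this class, the median size of a barrier's move is 2.3 kcal/mol, that of a gap's move 0.1 kcal/mol; 0.2 kcal/mol or less is the move of eight gaps in ten; taken over the 50 pairs whose gap is called in electronic energy: the same order in the zero-point-corrected energy in 49, the other order in none, too close to call in 1; this pair is among those counted. Turning to a further pair of the class, take the gap in electronic energy as the estimate of the gap in the zero-point-corrected energy, usually to within 0.2 kcal/mol; a barrier by itself moves by 2.3 kcal/mol in the median, at least twice as far as a gap (0.1 kcal/mol); these numbers leave aside how near the harmonic treatment comes to the truth. Worked on this pair: a move of 0.0 kcal/mol, within the allowance of 0.2 kcal/mol; and the order stands: the lower barrier is the 3,5-difluorophenyl member's in electronic energy and in the zero-point-corrected energy.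

How often such an estimate holds was counted on some computed cases of the class; for further cases it may hold less often.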